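How high is the barrier for this ring and a methyl radical, and how long is the new carbon-carbon bond at the transition state?

Let us begin with what the forecaster could see, and what not. It saw the structures and the bonds that change, and it saw no number from the calculation. Here is the reaction as drawn: `O=C(c1cc(on1)-[c:2]1[cH:3][c:8]([N+]([O-])=O)c(cc1)OCc1ccc(cc1)Cl)O.[CH3:6]>>c1cc(COC2=[C:8]([C@@H:3]([CH3:6])[C:2](c3onc(C(=O)O)c3)C=C2)[N+](=O)[O-])ccc1Cl`. In the reactant, C3 carries a hydrogen and lies between C2, which bears the isoxazole ring, and C8, which bears the nitro group. Between the two sides, C3-C6 forms, and C2-C3 and C8-C3 each drop to a single bond. The step is an attack of a small carbon radical at a ring carbon of a six-membered aromatic ring.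

Now follow the forecaster's reasoning. The forecaster reasoned that the unpaired electron would sit mainly on C2, on C8 and on the ring carbon opposite C3. It reasoned that the spin could spread into the isoxazole ring from C2 and onto the nitro oxygens from C8. It expected this site to lower the barrier relative to plain benzene. The forecaster thought the mildly nucleophilic methyl radical should get a small polar help from an electron-poor ring. It concluded that the barrier should lie below its figure for benzene by an allowance for this activated site. It argued that C3-C6 should be slightly longer at the saddle point than for benzene.

Now for the calculation. The zero is the separate molecules, in gas-phase electronic energy. OrbMol v2 (a neural network potential) yielded the energies and geometries.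

Across the whole step the computation shows a reaction energy of -22.2 kcal/mol between the separate, relaxed molecules of both sides. The climb to the transition state comes out as a 4.5 kcal/mol barrier. The blind guess of 6.0 kcal/mol for the barrier came out 1.5 kcal/mol too high. The path began from one initial conformer.

Next come the ring bonds around C3, with a C2-C3 distance of 1.39 Å at the reactant end of the path and C8-C3 at 1.38 Å at the start of the path. Beside them stand C2-C3 at 1.41 Å at the saddle and C8-C3 at 1.40 Å at the transition state. The optimised structures also show C2-C3 at 1.50 Å in the path's last minimum and C8-C3 at 1.50 Å at the path's end. Now the new bond, which has C3-C6 of length 1.55 Å at the product end of the path and C3-C6 at 2.24 Å in the transition structure. The forecast of 2.32 Å for C3-C6 lay 0.08 Å too long. The potential was fitted to ωB97M-V/def2-TZVPD. To match DFT on like steps, the energy of the separated reactants was raised by four tenths of a kcal/mol.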